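`C[c:5]1[n:9][n:7][n:4](-c2ccccc2C2CCC2)[n:3]1`

Question: by which path does this tetrazole lose dinitrogen, in what sequence do its ring bonds change, and how high is the barrier?

In the ring, C5 carries the methyl group, N4 carries the phenyl ring with a cyclobutyl group at its ortho position, and N3 stands between C5 and N4. N7 and N9 carry no substituent and close the other side of the ring, joined to N4 and C5 respectively. The step as drawn is `C[c:5]1[n:9][n:7][n:4](-c2ccccc2C2CCC2)[n:3]1>>C[C:5]#[N+:3][N-:4]c1ccccc1C1CCC1.[N:9]#[N:7]`. As drawn, from left to right, this step is a loss of dinitrogen from a 2-substituted tetrazole to a nitrile imine. C5-N9 breaks and N4-N7 breaks, which leaves N7 and N9 joined to each other as dinitrogen, while C5, N3 and N4 stay in the other fragment.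

The forecaster reasoned that the cost should come mainly from destroying the stabilization of the ring. It reasoned that the dipole left behind would be high in energy and that dinitrogen would repay only part of that. It thought that the aryl group on N4 could delocalize charge and mildly ease the barrier. The forecaster argued that N4-N7 should be intrinsically weak as a single bond between two nitrogens, while C5-N9 should have more double-bond character. It concluded that N4-N7 should stretch first and that C5-N9 should lengthen mainly past the saddle. The forecaster pictured this as two stages through one transition state. It judged that an endothermic step should have a central transition state.

For the numbers of the calculation, unless the sentence names something else, read every energy as electronic energy at B3LYP-D3(BJ)/def2-SVP in the gas phase and every barrier as measured from the minimum at the reactant end of the path. Bond orders are Wiberg bond orders in the IAO basis.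

In the calculation, the bonds to watch are C5-N9 and N4-N7: 24% into the stretch of the path in which the bonds change, the electronic energy at B3LYP-D3(BJ)/def2-SVP in the gas phase stands at 24.0 kcal/mol above the minimum at the reactant end of the path; C5-N9 is 1.40 Å long (bond order 1.15), N4-N7 is 1.79 Å long (0.76).

Where does the transition state lie? The transition state is reached at 61% of the stretch of the path in which the bonds change. On the question of position, the blind forecast that the transition state would be central does not hold: early or late is judged here by the bond orders: on average the two breaking bonds have come 68% of their way at the transition state (early under 40%, late over 60%), which makes it late; the place on the way, in per cent of the stretch, is a second measure.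

How high is the barrier? The calculation gives a 45.2 kcal/mol barrier at ωB97M-V/def2-TZVP//B3LYP-D3(BJ)/def2-SVP in the gas phase, in electronic energy, above the minimum at the reactant end of the path, beside a 36.5 kcal/mol barrier at B3LYP-D3(BJ)/def2-SVP in the gas phase, in electronic energy, above the minimum at the reactant end of the path. The blind forecast of 39.0 kcal/mol for the barrier in electronic energy above the minimum at the reactant end of the path at B3LYP-D3(BJ)/def2-SVP in the gas phase was 2.5 kcal/mol too high.

Do C5-N9 and N4-N7 change together or one after the other? The blind forecast that N4-N7 would change before C5-N9 along the path holds: along the path C5-N9 lags behind N4-N7. In numbers, N4-N7 has made half of its change by 32% of the stretch of the path in which the bonds change, while C5-N9 has made half of its change by 55% of that stretch. C5-N9 thus passes its halfway point before the transition state, so by this measure the guess that it would lengthen mainly past the saddle does not hold. The blind forecast that the path would run in two stages does not hold: along the path the bonds change in one stage.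

Then C5-N9 and N4-N7 are the bonds to read again: 98% into the stretch of the path in which the bonds change, the electronic energy at B3LYP-D3(BJ)/def2-SVP in the gas phase stands at 24.4 kcal/mol above the minimum at the reactant end of the path; C5-N9 is 2.40 Å long (bond order 0.08), N4-N7 is 2.49 Å long (0.08). At 98% of that stretch the path is not yet at its end: the energy there lies 8.3 kcal/mol above the minimum at the product end of the path. The step comes with a 16.1 kcal/mol reaction energy at B3LYP-D3(BJ)/def2-SVP in the gas phase, in electronic energy, between the minima at the two ends of the path.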